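`C/[CH:3]=[CH:9]\[CH2:5][SiH3:6]`

Right, I start with what stays put. In both reactions Si6 sits on C5, a methylene carbon. C5 is joined to C9, and C9 is double-bonded to C3. Si6 leaves C5 and ends up on C3. Si6-C3 forms and Si6-C5 breaks. C5-C9 rises to a double bond and C9-C3 drops to a single bond. I write the methyl member out in full: `C/[CH:3]=[CH:9]\[CH2:5][SiH3:6]>>C[C@@H:3]([CH:9]=[CH2:5])[SiH3:6]`. The phenyl member has the same labels on its reacting atoms.

Now the one difference. It is the group on C3. The methyl member starts from `C/[CH:3]=[CH:9]\[CH2:5][SiH3:6]`, with a methyl group there. The phenyl member starts from `[SiH3:6][CH2:5]/[CH:9]=[CH:3]\c1ccccc1`, with a phenyl group there. That places the change directly on a reacting atom, and on one that gains a bond: C3 is where Si6 arrives.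

I have three questions. What does this swap do to the barrier? Does the bond forming at C3 stand at a different point in the two transition states? Where does each step end?

I fix my terms for the energies: the level is ωB97M-V/def2-TZVP//B3LYP-D3(BJ)/def2-SVP in the gas phase and the energies are given in electronic energy, unless something else is named; a barrier is counted from the reactant at its lowest located minimum. Now the barrier. In the calculation, from the phenyl member to the methyl member the barrier in electronic energy above the reactant at its lowest located minimum at ωB97M-V/def2-TZVP//B3LYP-D3(BJ)/def2-SVP in the gas phase goes up by 1.4 kcal/mol, from 48.5 kcal/mol to 49.9 kcal/mol.

On to the transition states. I need a measure for how far a bond has come. Here, bond orders are Wiberg bond orders in the IAO basis, at B3LYP-D3(BJ)/def2-SVP. The group sits on C3, and the bond to ask about is Si6-C3. Its partner at silicon is Si6-C5. Side by side, the two members are about the same in the mean share of their change in bond order that the two forming and breaking bonds have made, the share of its change in bond order that Si6-C3 has made and the share of its change in bond order that Si6-C5 has made, all at the transition state.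

I stay with the methyl member and compare its two bonds at silicon. Si6-C5 is further along than Si6-C3 at the transition state of the methyl member. I put the same question to the phenyl member. At the transition state of the phenyl member, Si6-C5 is further along than Si6-C3.

Where on the path do these saddle points stand? In the calculation, the transition state is central in both members.

How evenly do the bonds change in each member? I set the two values beside each other. The synchronicity at the transition state of the phenyl member, 0.44, is smaller than that at the transition state of the methyl member, 0.50.

Now the end of the step. In each product C3 carries Si6 and its group, and C5 is a terminal methylene carbon double-bonded to C9. Comparing the two sides of each reaction, the reaction energy in electronic energy between the separate, relaxed molecules of the two sides at ωB97M-V/def2-TZVP//B3LYP-D3(BJ)/def2-SVP in the gas phase for the phenyl member, 3.3 kcal/mol, and that for the methyl member, 2.5 kcal/mol, are about the same.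

I close by looking at the barriers once again. The barrier in electronic energy above the reactant at its lowest located minimum at B3LYP-D3(BJ)/def2-SVP in the gas phase for the methyl member, 51.8 kcal/mol, is higher than that for the phenyl member, 48.6 kcal/mol.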